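Question: follow the addition of `CC[C:2]#[N+:9][N-:4]C` to `N#C[C:8]#[C:6]C#N` along its computed path and say where the transition state lies, how high it is, and how the two new bonds stand relative to each other.

Two bonds have to be made and none has to be broken outright. C2-C8 forms, and N4-C6 forms. The labelled reaction is `CC[C:2]#[N+:9][N-:4]C.N#C[C:8]#[C:6]C#N>>CC[c:2]1[n:9][n:4](C)[c:6](C#N)[c:8]1C#N`. In the partner `CC[C:2]#[N+:9][N-:4]C`, C2 carries the ethyl group and is drawn with a triple bond to N9, which bears the formal positive charge. N9 is in turn bonded to N4, which bears the formal negative charge and the methyl group. In the partner `N#C[C:8]#[C:6]C#N`, C8 and C6 are the two carbons of the central triple bond, and each of them carries a cyano group. Joining C2 to C8 and N4 to C6 links the three-atom chain C2, N9, N4 to the two carbons, so a ring closes. The product `CC[c:2]1[n:9][n:4](C)[c:6](C#N)[c:8]1C#N` contains a five-membered ring made of three carbons and two nitrogens, with the ethyl group, the methyl group and both cyano groups still on the atoms that held them at the start. The formal charges drawn on N9 and N4 are gone in the product.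

The structures leave several things open. Where on the path does the transition state lie? How high is it above the complex of the two molecules? Do the bond changes come in one stage or in several? How do the two new bonds compare at the transition state?

To speak of progress at all a measure is needed: the bond orders are of Wiberg's kind, in the IAO basis. For the energies, what follows is electronic energy at B3LYP-D3(BJ)/def2-SVP in the gas phase wherever nothing else is named, with each barrier counted from the complex of the two partners.

The place of the saddle point comes before anything else, and the transition state lies at 17% of the stretch of the path in which the bonds change. What there is to look at in the molecule there is the pair of gaps between the reacting ends, carbon to carbon and nitrogen to carbon: at 17% of the stretch of the path in which the bonds change the electronic energy at B3LYP-D3(BJ)/def2-SVP in the gas phase is 2.6 kcal/mol above the complex of the two partners, with C2-C8 at 2.39 Å (bond order 0.18), N4-C6 at 2.38 Å (0.19). On the comparison of the two contacts, at the transition state, C2-C8 and N4-C6 are about equally far along. On the character of the saddle point, judged by how far the bond changes have come, the transition state is early.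

The height of the climb is then settled. The path's own top corresponds to a 2.6 kcal/mol barrier in electronic energy above the complex of the two partners at B3LYP-D3(BJ)/def2-SVP in the gas phase. A single-point energy on the same geometries yields a 2.3 kcal/mol barrier in electronic energy above the complex of the two partners at ωB97M-V/def2-TZVP//B3LYP-D3(BJ)/def2-SVP in the gas phase.

Beyond the top, the question is whether the path holds a second event. According to the calculation, along the path the bonds change in one stage. Each new bond has its own midpoint on this stretch: C2-C8 reaches half of its change at 52% of the stretch of the path in which the bonds change, and N4-C6 reaches half of its change at 59% of that stretch.

What remains is to look at the ring on the product side of these midpoints, again at the two new contacts and at the energy relative to the complex: at 74% of the stretch of the path in which the bonds change the electronic energy at B3LYP-D3(BJ)/def2-SVP in the gas phase is 45.3 kcal/mol below the complex of the two partners, with C2-C8 at 1.64 Å (bond order 0.99), N4-C6 at 1.78 Å (0.86).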